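The ketone `CC[C:5](C(C)(C)C)=[O:9]` carries an ethyl group and a tert-butyl group on its carbonyl carbon C5, which is double-bonded to O9. The other molecule, `[CH:3]#[N+:2][S-:6]`, is a chain of three heavy atoms: C3, bearing one hydrogen, is triple-bonded to N2, which holds a formal positive charge, and N2 is bonded to S6, which holds a formal negative charge. The step as drawn is `[CH:3]#[N+:2][S-:6].CC[C:5](C(C)(C)C)=[O:9]>>CC[C@:5]1(C(C)(C)C)[S:6][N:2]=[CH:3][O:9]1`. As drawn, from left to right, this step is a 1,3-dipolar cycloaddition of a nitrile sulfide to a carbonyl group. Two bonds form: C3-O9 joins the hydrogen-bearing carbon of the nitrile sulfide to the carbonyl oxygen, and S6-C5 joins its sulfur to the carbonyl carbon. C3-N2 drops to a double bond, and O9-C5 drops to a single bond. No bond between the labelled atoms is gone outright on the product side. The product, `CC[C@:5]1(C(C)(C)C)[S:6][N:2]=[CH:3][O:9]1`, is one molecule with a five-membered ring of C5, S6, N2, C3 and O9, and it carries no formal charges. In it, C5 bears four different groups, namely ethyl, tert-butyl, sulfur and oxygen, and is drawn with one defined configuration. By reaction energy is meant the difference between the separate, relaxed molecules of the two sides; one set of geometries, optimised at B3LYP-D3(BJ)/def2-SVP, serves both levels; all energies are electronic energies in the gas phase. From B3LYP/def2-SVP to B3LYP-D3(BJ)/def2-SVP this step's reaction energy goes from -24.3 kcal/mol to -34.0 kcal/mol, a shift of -9.7 kcal/mol. For this class (63 counted steps), the shift has a median of -7.3 kcal/mol, eight of ten from -9.4 kcal/mol to -5.6 kcal/mol; this step is among those counted and lies under that span. Given a further step of the class, the class's rule gives its reaction energy at B3LYP-D3(BJ)/def2-SVP as the one at B3LYP/def2-SVP less 7.3 kcal/mol; the margin is 2.1 kcal/mol, that span's farthest reach from its median; the margin tells how well the one level can stand in for the other in this class, not how accurate either is. Worked on this step, -24.3 kcal/mol less 7.3 kcal/mol makes -31.6 kcal/mol, against -34.0 kcal/mol at B3LYP-D3(BJ)/def2-SVP; 2.4 kcal/mol apart, outside the margin.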